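What do the drawn structures say before any energy is asked for? In the diene `CC(C)(C)[C:5]([CH:4]=[CH2:6])=[CH2:1]` a tert-butyl group sits on C5, one of the two inner carbons, while C4 carries a hydrogen; the two ends, C1 and C6, are methylene carbons. In the alkyne `N#C[C:8]#[C:7]C#N` each of C7 and C8 bears a cyano group, and the two carbons share a triple bond. The product `CC(C)(C)[C:5]1=[CH:4][CH2:6][C:8](C#N)=[C:7](C#N)[CH2:1]1` has C6 joined to C8 and C1 joined to C7, so a ring of six carbons closes. Two bonds form: C6-C8 is a new bond and C1-C7 is a new bond. C6-C4 drops to a single bond, C5-C1 drops to a single bond, C4-C5 rises to a double bond, and the triple bond between the alkyne carbons is drawn as a double bond in the product. At the saddle point the reacting atoms form a ring of six atoms.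

How high is the barrier, and what has to be fixed before a figure means anything? The convention must be settled: the level is B3LYP-D3(BJ)/def2-SVP in the gas phase and the energies are given in electronic energy, unless something else is named; a barrier is counted from the separated molecules. With the geometries optimised there, the step shows a barrier of 6.3 kcal/mol in electronic energy above the separated molecules at B3LYP-D3(BJ)/def2-SVP in the gas phase.

What do single points on those same structures give? One answer is a barrier of 11.5 kcal/mol in electronic energy above the separated molecules at M06-2X/def2-TZVP//B3LYP-D3(BJ)/def2-SVP in the gas phase. Next comes a barrier of 4.5 kcal/mol in electronic energy above the separated molecules at PBE0-D3(BJ)/def2-SVP//B3LYP-D3(BJ)/def2-SVP in the gas phase. With the other basis set the result is a barrier of 5.6 kcal/mol in electronic energy above the separated molecules at PBE0-D3(BJ)/def2-TZVP//B3LYP-D3(BJ)/def2-SVP in the gas phase. A further single point yields a barrier of 11.7 kcal/mol in electronic energy above the separated molecules at ωB97M-V/def2-TZVP//B3LYP-D3(BJ)/def2-SVP in the gas phase. The remaining one has a barrier of 10.6 kcal/mol in electronic energy above the separated molecules at ωB97X-D/def2-SVP//B3LYP-D3(BJ)/def2-SVP in the gas phase.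

And what separates the two sides of the step? At the geometry's own level there is a reaction energy of -71.3 kcal/mol in electronic energy between the separate, relaxed molecules of the two sides at B3LYP-D3(BJ)/def2-SVP in the gas phase. The single points bring a reaction energy of -71.0 kcal/mol in electronic energy between the separate, relaxed molecules of the two sides at M06-2X/def2-TZVP//B3LYP-D3(BJ)/def2-SVP in the gas phase. Then there is a reaction energy of -82.4 kcal/mol in electronic energy between the separate, relaxed molecules of the two sides at PBE0-D3(BJ)/def2-SVP//B3LYP-D3(BJ)/def2-SVP in the gas phase, and beside it a reaction energy of -78.0 kcal/mol in electronic energy between the separate, relaxed molecules of the two sides at PBE0-D3(BJ)/def2-TZVP//B3LYP-D3(BJ)/def2-SVP in the gas phase. The list closes with a reaction energy of -74.3 kcal/mol in electronic energy between the separate, relaxed molecules of the two sides at ωB97M-V/def2-TZVP//B3LYP-D3(BJ)/def2-SVP in the gas phase and a reaction energy of -79.6 kcal/mol in electronic energy between the separate, relaxed molecules of the two sides at ωB97X-D/def2-SVP//B3LYP-D3(BJ)/def2-SVP in the gas phase.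

Which way, and by how much, does each barrier differ from the one found with the geometry? Set against B3LYP-D3(BJ)/def2-SVP, M06-2X/def2-TZVP//B3LYP-D3(BJ)/def2-SVP raises the barrier, counted from the separated molecules, by 5.2 kcal/mol, both in electronic energy in the gas phase. Set against B3LYP-D3(BJ)/def2-SVP, PBE0-D3(BJ)/def2-SVP//B3LYP-D3(BJ)/def2-SVP lowers the barrier, counted from the separated molecules, by 1.8 kcal/mol, both in electronic energy in the gas phase. Set against B3LYP-D3(BJ)/def2-SVP, PBE0-D3(BJ)/def2-TZVP//B3LYP-D3(BJ)/def2-SVP moves the barrier, counted from the separated molecules, by 0.8 kcal/mol, which counts as about the same, both in electronic energy in the gas phase. Set against B3LYP-D3(BJ)/def2-SVP, ωB97M-V/def2-TZVP//B3LYP-D3(BJ)/def2-SVP raises the barrier, counted from the separated molecules, by 5.4 kcal/mol, both in electronic energy in the gas phase. Set against B3LYP-D3(BJ)/def2-SVP, ωB97X-D/def2-SVP//B3LYP-D3(BJ)/def2-SVP raises the barrier, counted from the separated molecules, by 4.3 kcal/mol, both in electronic energy in the gas phase.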